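In the step `CCOC(=O)[C:8]([CH-:7][N+:5]#[C:3]C)=[C:6](C)[CH3:10]>>CCOC(=O)/[C:8](=[CH:7]/[N:5]=[CH:3]/C)[C:6](C)=[CH2:10]`, an ethyl ester group sits on C8, and C8 is double-bonded to C6. C6 carries two methyl groups, and one of these is the methyl group of C10, which holds H10. C8 is also joined to C7, the carbon with the formal negative charge. C7 is bonded to N5, the atom with the formal positive charge, and N5 is triple-bonded to C3, which bears the remaining methyl group.

The step drawn here, read from left to right, is a [1,6] shift of hydrogen from a methyl group, cis to the dipole on the far carbon of the vinyl group, to the nitrile carbon of a C-vinyl nitrile ylide, giving a 2-azatriene.

One atom changes its place between the two ends of the drawing: H10-C10 breaks, and H10-C3 forms. The carbon frame answers with a shift of its double bonds. C10-C6 rises to a double bond, which leaves C10 as a methylene end. C8-C7 also rises to a double bond, while C6-C8 drops to a single bond and the N5-C3 triple bond drops to a double bond.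

What does the hydrogen in transit look like at the saddle point, and how long are its two contacts? The transition state has a single imaginary frequency of 966i cm-1, and the optimised structure shows lengths of 1.46 Å for H10-C3 and 1.29 Å for H10-C10 at the transition state. For comparison, the two ends of the path offer H10-C10 at 1.11 Å at the reactant end of the path and H10-C3 at 1.11 Å at the product end of the path.

Lengths of two different contacts leave open how far each bond has travelled, and bond orders can address that. Bond orders are Wiberg bond orders in the IAO basis and charges are IAO charges, at B3LYP-D3(BJ)/def2-SVP. How far has each of the two bonds come? In the calculation, H10-C3 stands at 39% of its change in bond order at the transition state, and H10-C10 stands at 41% of its change in bond order. At the transition state, H10-C10 and H10-C3 are about equally far along. Within the carbon frame, the same structure has a bond order of 1.26 for C10-C6 at the transition state, a bond order of 1.25 for C8-C7 and a bond order of 1.42 for C6-C8.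

Does the moving hydrogen change its charge on the way up? Computed values show H10 with a charge of 0.14 e at the reactant end of the path and H10 with a charge of 0.13 e at the transition state.

Where between reactant and product does this structure lie? Here, the two forming and breaking bonds have made 40% of their change in bond order on average, and the transition state is early. The path has a single stage.

That leaves the energies: how high is the barrier, and where does the step end? The level is ωB97M-V/def2-TZVP//B3LYP-D3(BJ)/def2-SVP in the gas phase, the energies are given in electronic energy and a barrier is counted from the minimum at the reactant end of the path, unless something else is named. The climb comes out as an 11.8 kcal/mol barrier in electronic energy above the minimum at the reactant end of the path at ωB97M-V/def2-TZVP//B3LYP-D3(BJ)/def2-SVP in the gas phase. What does a polar continuum do to the barrier? Here, at B3LYP-D3(BJ)/def2-SVP, in electronic energy, the SMD (solvation model based on density) continuum model of acetonitrile in place of the gas phase raises the barrier, counted from the reactant at its lowest located minimum, by 1.2 kcal/mol. At the far end of the path stands a reaction energy that comes to -26.9 kcal/mol in electronic energy between the minima at the two ends of the path at ωB97M-V/def2-TZVP//B3LYP-D3(BJ)/def2-SVP in the gas phase.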